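Note to self, bonds to make and break in `CCOC(=O)c1ccc(/[N:8]=[C:4](\C)[N:3]=[N+:5]=[N-:9])cc1>>CCOC(=O)c1ccc(-[n:8]2[c:4](C)[n:3][n:5][n:9]2)cc1`: N8-N9 has to form, and nothing has to break outright. That is the one new connection. The other changes are shifts of bond order along the chain: C4-N3 gains double-bond character, N8-C4 and N3-N5 drop to single bonds, and N5-N9 gives up bond order as well.

Now read the start atom by atom. N8 carries the aryl ring and is double-bonded to C4. C4 carries a methyl group and N3. N3 begins the azide group, the unbranched run N3, N5, N9, with the formal plus on N5 and the formal minus on N9. The aryl ring is the only ring in the reactant. N8 and N9 are the two ends of the run N8, C4, N3, N5, N9, and joining them closes a new ring.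

The product `CCOC(=O)c1ccc(-[n:8]2[n:9][n:5][n:3][c:4]2C)cc1` has a five-membered ring of four nitrogens and one carbon, a tetrazole, with no formal charges drawn on it. The methyl group now stands on the ring carbon C4, between N8 and N3, and the aryl ring stays on N8. One molecule goes in and one comes out, so reactant and product are isomers. What remains to ask is how high the saddle point between these two structures stands.

No structure was relaxed in a solvent: each number there rests on single points at the gas-phase geometries and is set against the gas phase; energies are electronic, at B3LYP-D3(BJ)/def2-SVP, the barrier counted from the minimum at the reactant end of the path; 0.5 kcal/mol or less counts as about the same.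

For this ring closure the calculation finds a barrier of 14.6 kcal/mol in the gas phase.

The atoms at stake are still N8, C4, N3, N5 and N9.

The conductor-like model lowers the barrier by 0.5 kcal/mol in acetonitrile and lowers it by 0.3 kcal/mol in toluene: both count as about the same as in the gas phase.

SMD lowers the barrier by 1.2 kcal/mol in acetonitrile and lowers it by 0.9 kcal/mol in toluene.

The ethyl ester, para to N8 on the aryl ring, holds no bond that changes.

The two continuum models part most for acetonitrile: SMD gives a barrier 0.7 kcal/mol lower than the conductor-like model.

The charges are IAO charges.

The labelled atoms are N8, the nitrogen bearing the aryl ring; C4, the carbon bearing the methyl group; and N3, N5 and N9, the three azide nitrogens counted outward from C4: N8-N9 forms, C4-N3 gains double-bond character, N8-C4 and N3-N5 drop to single bonds, and N5-N9 gives up bond order.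

At the transition state the labelled atoms bear 0.26 e less charge, signs aside, than at the reactant end of the path.

In every 100 steps computed alike whose labelled atoms bear over 0.10 e less charge, signs aside, at the transition state, acetonitrile in the conductor-like model lowers the barrier in 31, raises it in 34 and leaves it about the same in 35: this step belongs to the 35 with about the same barrier; in SMD acetonitrile lowers this step's barrier.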